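`N/[C:8](=[CH:7]\O)[CH2:6][CH:4]=O`

C7-C4 forms. C6-C4 breaks. That is the whole of the bond making and bond breaking, and I start there.

I write the step out with its labels: `N/[C:8](=[CH:7]\O)[CH2:6][CH:4]=O>>N[C:8]([CH:7](O)[CH:4]=O)=[CH2:6]`. In the reactant `N/[C:8](=[CH:7]\O)[CH2:6][CH:4]=O` the aldehyde carbon C4 hangs on the methylene carbon C6. C6 is bonded to C8, which carries the amino group. C8 is double-bonded to C7, and C7 carries the hydroxyl group.

In the product `N[C:8]([CH:7](O)[CH:4]=O)=[CH2:6]` the aldehyde carbon sits on C7. I follow the two bonds in between. C6-C8 rises to a double bond. C8-C7 drops to a single bond. C6 ends as a terminal methylene group. The formyl group has moved across a chain of three carbons, from one end to the other.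

What does the saddle point look like? The reacting atoms are C4, C6, C8 and C7, and at the saddle point they form a ring of four atoms.

Now I need energies, and I fix the convention at once: unless something else is named, an energy here is an electronic energy at B3LYP-D3(BJ)/def2-SVP in the gas phase, and a barrier is counted from the minimum at the reactant end of the path. The geometries of the saddle point and of both minima come from that level; every other level is a single point on them.

How high is the climb for this migration? The optimised path has a barrier in electronic energy above the minimum at the reactant end of the path at B3LYP-D3(BJ)/def2-SVP in the gas phase that comes to 45.0 kcal/mol. And where does the product end lie? I find a reaction energy in electronic energy between the minima at the two ends of the path at B3LYP-D3(BJ)/def2-SVP in the gas phase that comes to 1.2 kcal/mol.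

How far does the number differ from level to level? I take the nearest name to begin with, the one that lacks the dispersion term. The single points give a barrier in electronic energy above the minimum at the reactant end of the path at B3LYP/def2-SVP//B3LYP-D3(BJ)/def2-SVP in the gas phase that comes to 45.2 kcal/mol. As for the shift, going from B3LYP-D3(BJ)/def2-SVP to B3LYP/def2-SVP//B3LYP-D3(BJ)/def2-SVP, in electronic energy in the gas phase, moves the barrier, counted from the minimum at the reactant end of the path, by 0.2 kcal/mol, which counts as about the same. The two ends are set apart by a reaction energy in electronic energy between the minima at the two ends of the path at B3LYP/def2-SVP//B3LYP-D3(BJ)/def2-SVP in the gas phase that comes to 1.6 kcal/mol.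

Next a level with another name and another basis set. Here the calculation yields a barrier in electronic energy above the minimum at the reactant end of the path at M06-2X/def2-TZVP//B3LYP-D3(BJ)/def2-SVP in the gas phase that comes to 45.8 kcal/mol. Against the geometry's own level, going from B3LYP-D3(BJ)/def2-SVP to M06-2X/def2-TZVP//B3LYP-D3(BJ)/def2-SVP, in electronic energy in the gas phase, moves the barrier, counted from the minimum at the reactant end of the path, by 0.8 kcal/mol, which counts as about the same. For the two ends I note a reaction energy in electronic energy between the minima at the two ends of the path at M06-2X/def2-TZVP//B3LYP-D3(BJ)/def2-SVP in the gas phase that comes to 1.1 kcal/mol.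

One level remains, on the same basis set as the one just used. It comes with a barrier in electronic energy above the minimum at the reactant end of the path at ωB97M-V/def2-TZVP//B3LYP-D3(BJ)/def2-SVP in the gas phase that comes to 46.5 kcal/mol. The reaction itself has a reaction energy in electronic energy between the minima at the two ends of the path at ωB97M-V/def2-TZVP//B3LYP-D3(BJ)/def2-SVP in the gas phase that comes to 1.0 kcal/mol. For the shift, going from B3LYP-D3(BJ)/def2-SVP to ωB97M-V/def2-TZVP//B3LYP-D3(BJ)/def2-SVP, in electronic energy in the gas phase, raises the barrier, counted from the minimum at the reactant end of the path, by 1.5 kcal/mol.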